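`C[C:6](C)=[O+:5][O-:3].Fc1ccccc1C[SH:8]`

The bonds to be made and broken lie between the named atoms C6, S8, O3 and H8 of this drawing: `C[C:6](C)=[O+:5][O-:3].Fc1ccccc1C[SH:8]>>C[C:6](C)([O:5][OH:3])[S:8]Cc1ccccc1F`. As drawn, from left to right, this step is an addition of the S-H bond of a single thiol molecule across a carbonyl oxide, computed in the gas phase. The carbonyl oxide `C[C:6](C)=[O+:5][O-:3]` is a chain of three heavy atoms, C6, O5 and O3. C6 carries two methyl groups and is double-bonded to O5, O5 bears the formal plus charge, and the terminal O3 bears the formal minus charge. The thiol `Fc1ccccc1C[SH:8]` is a benzene ring with a fluorine on one carbon and, on the neighbouring ring carbon, a methylene group that bears S8, and H8 is the hydrogen on S8. The product `C[C:6](C)([O:5][OH:3])[S:8]Cc1ccccc1F` is a single neutral molecule, a sulfide and a hydroperoxide at once. Two bonds form and one breaks. C6-S8 forms, which makes the sulfur of the thiol a sulfide sulfur on the carbon that carried the double bond. O3-H8 forms, and the terminal oxygen becomes the end of a hydroperoxy group. S8-H8 breaks, which leaves H8 on oxygen on the product side. C6-O5 drops to a single bond, and neither O5 nor O3 has a formal charge in the product. C6 has four single bonds as drawn, with S8 and O5 on the same carbon. A single level serves throughout, B3LYP-D3(BJ)/def2-SVP in the gas phase, for geometries and harmonic frequencies too; the class is one in which two molecules become one; both reaction energies are taken between the separate, relaxed molecules of the two sides, the reactant side's energy being taken off the product side's; free energies are for ideal gases at 298.15 K, each species at 1 atm; the entropy term of a correction is minus that temperature times the change of entropy, so a loss of entropy gives it a plus sign. This step's reaction energy: -43.0 kcal/mol in electronic energy, -25.3 kcal/mol in free energy; the correction is +17.7 kcal/mol. The entropy term, taken alone, is +13.9 kcal/mol: joining two molecules into one turns translation and rotation into vibration; what is left of the correction, +3.8 kcal/mol, is zero-point energy and thermal enthalpy. Leaving the class aside and counting all 30,148 computed steps in which two molecules become one, none larger than 28 non-hydrogen atoms, +18.1 kcal/mol is the median correction, and from +16.0 kcal/mol to +19.8 kcal/mol lie four in five; without a class to go by, the rule by the count of molecules gives the estimate: the electronic reaction energy plus 18.1 kcal/mol, with a margin of 2.1 kcal/mol. That margin comes from the classes counted, most of them cycloadditions, and does not hold for every class: many steps that join two molecules add only about 15 kcal/mol. The 92 steps counted for this class have their median correction at +17.8 kcal/mol, and four in five of the corrections lie between +17.0 kcal/mol and +19.1 kcal/mol; the step told here stands inside that range. The class's own rule puts the reaction energy in free energy of a further step of the class at its electronic reaction energy plus 17.8 kcal/mol, margin 1.3 kcal/mol, the greatest distance from the median inside that range; at least four in five of the counted steps lie within it; a margin here is on the correction alone, not on the reaction energy's own accuracy. Worked on this step, the rule by the count of molecules gives -24.9 kcal/mol; the calculation has -25.3 kcal/mol; the two lie 0.4 kcal/mol apart, inside the count's margin of 2.1 kcal/mol. By the class's median, -43.0 kcal/mol plus 17.8 kcal/mol, the estimate for this step is -25.2 kcal/mol: a gap of 0.1 kcal/mol to the computed -25.3 kcal/mol, inside the class's margin of 1.3 kcal/mol; on this step the class's rule is the closer of the two.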